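Notes to self, bonds first. In `O=[C:4]1[CH:9]=[C:7](C2OCCO2)[C@@H:6]1F>>O=[C:4]=[CH:9]/[C:7](C1OCCO1)=[CH:6]/F`, C4-C6 breaks, and no new bond forms between atoms that were apart. The reactant holds a four-membered carbon ring and a five-membered ring with two oxygens. C4 carries the carbonyl oxygen, C6 carries the fluorine, and C7 carries the oxygen-bearing ring as a side group. The remaining carbon chain is redrawn in the same step: C4-C9 rises to a double bond, C7-C6 rises to a double bond, and C9-C7 drops to a single bond. The step drawn here, read from left to right, is an electrocyclic ring opening of a cyclobutenone to a vinylketene.

What I want from this one: how high is the saddle point, and what does that height become as I move from one kind of energy to the next? Does the choice of standard state touch it? Where does the path end relative to the reactant?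

Convention for all of this: unless something else is named, an energy here is an electronic energy at ωB97M-V/def2-TZVP on geometries from B3LYP-D3(BJ)/def2-SVP in the gas phase and a barrier is counted from the reactant at its lowest located minimum. Start with the bare electronic energy, where the step has a 26.3 kcal/mol barrier above the reactant at its lowest located minimum, in electronic energy at ωB97M-V/def2-TZVP//B3LYP-D3(BJ)/def2-SVP in the gas phase. Next kind, zero-point energy: the step carries a 24.4 kcal/mol barrier above the reactant at its lowest located minimum, in electronic energy with zero-point energy at ωB97M-V/def2-TZVP//B3LYP-D3(BJ)/def2-SVP in the gas phase. Moving on to enthalpy, the calculation has a 24.5 kcal/mol barrier above the reactant at its lowest located minimum, in enthalpy at ωB97M-V/def2-TZVP//B3LYP-D3(BJ)/def2-SVP in the gas phase. Free energy is the next stop, with a 24.2 kcal/mol barrier above the reactant at its lowest located minimum, in free energy (harmonic, 1 atm) at ωB97M-V/def2-TZVP//B3LYP-D3(BJ)/def2-SVP in the gas phase. A second way to see this step: the barrier, counted from the reactant at its lowest located minimum, falls by 2.1 kcal/mol when free energy (harmonic, 1 atm) takes the place of electronic energy at B3LYP-D3(BJ)/def2-SVP in the gas phase. Treating the low modes differently brings in a 24.3 kcal/mol barrier above the reactant at its lowest located minimum, in free energy (low modes after Grimme, 1 atm) at ωB97M-V/def2-TZVP//B3LYP-D3(BJ)/def2-SVP in the gas phase.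

Last comes the standard state. The standard state is the reference concentration or pressure at which each species is counted when a free energy is quoted, and for dissolved species it is a fixed molar concentration. On that reference, the harmonic free energy shows a 24.2 kcal/mol barrier above the reactant at its lowest located minimum, in free energy (harmonic, 1 M) at ωB97M-V/def2-TZVP//B3LYP-D3(BJ)/def2-SVP in the gas phase. The treatment of the low modes on that reference shows a 24.3 kcal/mol barrier above the reactant at its lowest located minimum, in free energy (low modes after Grimme, 1 M) at ωB97M-V/def2-TZVP//B3LYP-D3(BJ)/def2-SVP in the gas phase.

Now the other end of the path, where C4 has become the central carbon of the ketene unit in `O=C=C/C(=C/F)C1OCCO1`. The step has a -1.9 kcal/mol reaction energy between the minima at the two ends of the path, in electronic energy at ωB97M-V/def2-TZVP//B3LYP-D3(BJ)/def2-SVP in the gas phase. It also has a -5.1 kcal/mol reaction energy between the minima at the two ends of the path, in electronic energy at B3LYP-D3(BJ)/def2-SVP in the gas phase.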